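Start with the groups on the ring, as drawn: `C[C:6](=O)[C@@:4]1(C2CCCC2)[CH:7]=[CH:5][CH:2]=[CH:9]1>>C[C:6](=O)[C@@H:7]1[C:4](C2CCCC2)=[CH:9][CH:2]=[CH:5]1`. On the left, C4 is a ring carbon with no hydrogen: it carries an acetyl group, through C6, and a cyclopentyl group, and its two ring neighbours are C7 and C9. C6 is the carbonyl carbon of that acetyl group, and besides C4 it is bound to a methyl group and to its oxygen. C7 and C9 bear one hydrogen each and no other group, and the same goes for C5 and C2, the two remaining ring carbons. The ring itself is a cyclopentadiene, five carbons as drawn, with two double bonds joined by one single bond.

The step drawn here, read from left to right, is a [1,5]-sigmatropic shift of an acyl group around a cyclopentadiene ring.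

The acetyl group is what moves. In the reactant C6 is bound to C4; in the product C6 is bound to C7, the ring neighbour of C4. So C6-C7 forms and C6-C4 breaks, and these two are the only bonds drawn as made or lost. The ring double bonds change places as well. In the reactant they lie between C7 and C5 and between C2 and C9; in the product they lie between C4 and C9 and between C5 and C2. Read bond by bond, C4-C9 rises to a double bond, C5-C2 rises to a double bond, C7-C5 drops to a single bond and C2-C9 drops to a single bond, all in the same step.

The cyclopentyl group stays on C4, which in the product is a double-bond carbon with no hydrogen on it. C7 keeps its hydrogen and gains the acetyl group, and it is now the one ring carbon without a double bond. The two groups that shared C4 on the left sit on neighbouring ring carbons on the right, the acetyl group on C7 and the cyclopentyl group on C4. The methyl group and the oxygen stay on C6. C4 is drawn with a stereo mark in the reactant but is not a stereocentre, as only the labels tell its two ring branches apart; C7 is drawn as a stereocentre in the product.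

Counted from the minimum at the reactant end of the path, the energies are electronic, at B3LYP-D3(BJ)/def2-SVP in the gas phase; how far a bond has come is measured by the share made of its change in Wiberg bond order from end to end of the path. This step's barrier is 19.8 kcal/mol and its reaction energy -1.8 kcal/mol. The saddle point in numbers: C6-C7 1.92 Å (bond order 0.42) and C6-C4 1.92 Å (bond order 0.42). At the saddle point the two forming and breaking bonds have come 49% of their way on the mean; its class, 97 steps computed alike, has a median of 50%, with eight of ten from 48% to 52%: this step lies at the lower edge of that span, within a point of its end. Up to a reaction energy of -1.7 kcal/mol, their median, these steps make up the half with the lower reaction energies, with saddle points at a median of 49%; the other half at 50%: within a point of each other: in this class the two halves do not part; this step is of the half with the lower reaction energies. Its class beside two others computed alike, in the order of their median reaction energies; each gives that median and the median of how far the bonds have come at the saddle points: 1,474 steps of the kind a 1,3-dipolar cycloaddition of a nitrile oxide to an alkene: -34.6 kcal/mol, 26%; 210 steps of the kind an electrocyclic ring opening of a cyclobutene: -9.5 kcal/mol, 45%; this step's own class, 97 steps: -1.7 kcal/mol, 50%. A next step of this step's class has 2 points to allow for around the class's median: eight of ten or more of its steps keep within that. At the more reliable ωB97M-V/def2-TZVP the median reaction energy for the 1,3-dipolar cycloaddition of a nitrile oxide to an alkene would be about -45 kcal/mol in place of -34.6 kcal/mol.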